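The bonds to be made and broken stand in `[CH:7]#[N+:5][CH2-:8].COC[N:4]=[C:6](C)C>>COC[N:4]1[CH2:8][N:5]=[CH:7][C:6]1(C)C`. As drawn, from left to right, this step is a 1,3-dipolar cycloaddition of a nitrile ylide to an imine. C7-C6 forms and C8-N4 forms; no bond of the drawing breaks. C6-N4 drops to a single bond. The ylide `[CH:7]#[N+:5][CH2-:8]` is a chain of three heavy atoms: C7, which carries one hydrogen, is triply bonded to N5, which bears the formal positive charge, and N5 is joined to C8, a methylene end with the formal negative charge. The imine `COC[N:4]=[C:6](C)C` has N4 doubly bonded to C6; two methyl groups stand on C6, and a methoxymethyl group stands on N4. Each end of the ylide thus finds its partner in the imine: C7 bonds to the carbon, C8 to the nitrogen. The product `COC[N:4]1[CH2:8][N:5]=[CH:7][C:6]1(C)C` is a five-membered ring of N4, C8, N5, C7 and C6, with N5 doubly bonded to C7 and no formal charge on any atom. Barriers are heights above the separated molecules; the level is B3LYP-D3(BJ)/def2-SVP throughout, and the kind of energy is electronic; every structure stays as optimised in the gas phase; a solvent model changes the energy alone. From the gas phase to a conductor-like polarizable continuum model of toluene this step's barrier goes from 3.4 kcal/mol to 5.8 kcal/mol: a change of +2.4 kcal/mol. Looking at all 31 counted steps of this class, the median of the shifts is +0.9 kcal/mol, and +0.4 kcal/mol to +1.6 kcal/mol is the span of eight in ten; this step belongs to those counted and lies above that span. Turning to a further step of this class, the estimate of the barrier in the conductor-like model of toluene is the value in the gas phase plus 0.9 kcal/mol, plus or minus 0.7 kcal/mol, the span's greatest distance from the median; the margin is on the shift alone, not on how true the continuum model is; with 0.7 kcal/mol of margin on 0.9 kcal/mol, eight cases of ten share the sign of the shift, while its size runs from +0.4 kcal/mol to +1.6 kcal/mol: which way is settled, how far is not. On the present step 3.4 kcal/mol plus 0.9 kcal/mol comes out at 4.3 kcal/mol; computed in the conductor-like model of toluene, the barrier is 5.8 kcal/mol; the gap, 1.5 kcal/mol, lies outside the margin; with nothing added the gap would be 2.4 kcal/mol.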